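Let me look at what is drawn. The diene `C/[CH:5]=[CH:6]/[CH:9]=[CH2:8]` carries a methyl group on C5, and C8 at the other end of the chain is a bare methylene end. C6 and C9 sit between them with one hydrogen each. The ketone `O=C(C(F)(F)F)[CH:4]=[CH2:7]` has two alkene carbons. C4 bears the carbonyl group, and the carbonyl carbon bears a trifluoromethyl group. C7 is a bare methylene end.

I have two ends on each molecule and two ways to join them. I can pair C8 with C7 and C5 with C4: that is the ortho connection, `C/[CH:5]=[CH:6]/[CH:9]=[CH2:8].O=C(C(F)(F)F)[CH:4]=[CH2:7]>>C[C@@H:5]1[CH:6]=[CH:9][CH2:8][CH2:7][C@@H:4]1C(=O)C(F)(F)F`. Or I can pair C8 with C4 and C5 with C7: that is the meta connection, `C/[CH:5]=[CH:6]/[CH:9]=[CH2:8].O=C(C(F)(F)F)[CH:4]=[CH2:7]>>C[C@@H:5]1[CH:6]=[CH:9][CH2:8][C@H:4](C(=O)C(F)(F)F)[CH2:7]1`. Either way two bonds form, and the reacting atoms close a ring of six atoms. C9-C6 rises to a double bond. C8-C9 and C6-C5 drop to single bonds. The alkene bond between C4 and C7 drops to a single bond as well.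

Each connection goes by two names, endo and exo. That makes four paths. On the ortho side the products are `C[C@@H:5]1[CH:6]=[CH:9][CH2:8][CH2:7][C@@H:4]1C(=O)C(F)(F)F` for endo and `C[C@H:5]1[CH:6]=[CH:9][CH2:8][CH2:7][C@@H:4]1C(=O)C(F)(F)F` for exo. On the meta side they are `C[C@@H:5]1[CH:6]=[CH:9][CH2:8][C@H:4](C(=O)C(F)(F)F)[CH2:7]1` for endo and `C[C@@H:5]1[CH:6]=[CH:9][CH2:8][C@@H:4](C(=O)C(F)(F)F)[CH2:7]1` for exo. In the ortho ring C5 and C4 are direct neighbours. In the meta ring C7 stands between them.

What would one expect from the structures alone? The forecaster reasoned that the diene would be electron-rich and that the methyl would enlarge the coefficient at C8 in its filled frontier orbital. The forecaster reasoned that the ketone would be strongly electron-poor, with its empty orbital largest on C7. The forecaster argued that C8 and C7 would make the strongest first interaction, and that the meta pairing would overlap more poorly. Both meta paths should then lie above both ortho paths. The forecaster thought that the endo carbonyl would gain a stabilising contact with the diene that the exo arrangement would lack. Endo should therefore lie below exo within each connection. The forecaster expected that the endo ortho path would be lowest, the exo ortho path next, the endo meta path third and the exo meta path highest.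

Energies are given in electronic energy at ωB97M-V/def2-TZVP//B3LYP-D3(BJ)/def2-SVP in the gas phase, unless something else is named, and a barrier is counted from the separated molecules. The blind forecast that the barriers would rise in the order the endo ortho path, the exo ortho path, the endo meta path and the exo meta path holds as far as the calculation tells them apart: in rising order of the barrier in electronic energy above the separated molecules at ωB97M-V/def2-TZVP//B3LYP-D3(BJ)/def2-SVP in the gas phase: the endo ortho path, 10.8 kcal/mol; the endo meta path, 12.5 kcal/mol, and the exo ortho path, 13.4 kcal/mol, about the same; the exo meta path, 14.5 kcal/mol.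

Now the geometries, one path at a time. The bond orders are of Wiberg's kind, in the IAO basis, at B3LYP-D3(BJ)/def2-SVP. I take the endo ortho path to its saddle point. The optimised structure has lengths of 2.01 Å for C8-C7 and 2.83 Å for C5-C4 at the transition state of the endo ortho path. The two forming bonds have made 30% of their change in bond order on average. Now the exo ortho path. It shows lengths of 1.99 Å for C8-C7 and 2.80 Å for C5-C4 at the transition state of the exo ortho path. The two forming bonds have made 32% of their change in bond order on average. On to the endo meta path. Its saddle point has lengths of 2.56 Å for C8-C4 and 2.04 Å for C5-C7 at the transition state of the endo meta path. The two forming bonds have made 34% of their change in bond order on average. The exo meta path comes next. There I read lengths of 2.53 Å for C8-C4 and 2.05 Å for C5-C7 at the transition state of the exo meta path. The two forming bonds have made 35% of their change in bond order on average.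

Back to energy, and to the two endo paths. In the calculation, the barrier in electronic energy above the separated molecules at ωB97M-V/def2-TZVP//B3LYP-D3(BJ)/def2-SVP in the gas phase of the endo ortho path lies 1.7 kcal/mol below that of the endo meta path. The endo ortho path is favoured over the endo meta path, of the paths computed. On the ortho connection, the barrier in electronic energy above the separated molecules at ωB97M-V/def2-TZVP//B3LYP-D3(BJ)/def2-SVP in the gas phase of the endo ortho path lies 2.6 kcal/mol below that of the exo ortho path. Across all four paths I have a range of 3.7 kcal/mol between the lowest and the highest value of the barrier in electronic energy above the separated molecules at ωB97M-V/def2-TZVP//B3LYP-D3(BJ)/def2-SVP in the gas phase in the series.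

What tells the four saddle points apart? I compare the two new bonds inside each one. The pair to compare on the ortho paths is C8-C7 and C5-C4. C8-C7 is further along than C5-C4 at the transition state of the endo ortho path, and at the transition state of the exo ortho path, C8-C7 is further along than C5-C4. The pair to compare on the meta paths is C5-C7 and C8-C4. C5-C7 is further along than C8-C4 at the transition state of the exo meta path, and at the transition state of the endo meta path, C8-C4 is less advanced than C5-C7.

How evenly do the two bonds share the work? In rising order of the synchronicity at the transition state: the endo ortho path, 0.42; the exo ortho path, 0.49; the endo meta path, 0.60; the exo meta path, 0.68. And where on the way to the products do these saddle points stand? The transition state is early in all four paths.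

That leaves the two sides of the reaction. In rising order of the reaction energy in electronic energy between the separate, relaxed molecules of the two sides at ωB97M-V/def2-TZVP//B3LYP-D3(BJ)/def2-SVP in the gas phase: the exo ortho path, -46.0 kcal/mol, and the endo meta path, -45.6 kcal/mol, and the exo meta path, -45.3 kcal/mol, about the same; the endo ortho path, -43.4 kcal/mol.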